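`O=[C:4]1[CH2:6][C@@:9](c2ccccc2)(c2ccc(F)cc2)[O:5]1`

Two bonds have to break in this molecule, and you can pick them in two ways: C6-C4 with C9-O5, or C6-C9 with O5-C4. What are we looking at? Here is the starting structure with its labels: `O=[C:4]1[CH2:6][C@@:9](c2ccccc2)(c2ccc(F)cc2)[O:5]1`. You can read a four-membered ring off it, made of C4, O5, C9 and C6. C4 is a carbonyl carbon, C6 is a methylene carbon, and C9 carries a phenyl and a fluorophenyl group.

Take the loss of carbon dioxide path: `O=[C:4]1[CH2:6][C@@:9](c2ccccc2)(c2ccc(F)cc2)[O:5]1>>O=[C:4]=[O:5].Fc1ccc([C:9](c2ccccc2)=[CH2:6])cc1`. C6-C4 breaks and C9-O5 breaks, while C6-C9 rises to a double bond and O5-C4 rises to a double bond. You end up with `O=C=O` and the alkene `C=C(c1ccccc1)c1ccc(F)cc1`.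

Now take the loss of a ketene path: `O=[C:4]1[CH2:6][C@:9](c2ccccc2)(c2ccc(F)cc2)[O:5]1>>O=[C:4]=[CH2:6].Fc1ccc([C:9](c2ccccc2)=[O:5])cc1`. The reactant is drawn here as the mirror image of the one above, but either enantiomer can take either path. The ring now comes apart along its other pair of opposite edges. C6-C9 breaks and O5-C4 breaks, while C6-C4 rises to a double bond and C9-O5 rises to a double bond. This time you end up with the ketene `C=C=O` and the ketone `O=C(c1ccccc1)c1ccc(F)cc1`.

That leaves you with some open questions. How high is each barrier? How do the two saddle points differ? Which atoms carry different charges there?

Before we walk up to the saddle points, one note on terms: the charges are IAO charges and the bond orders are of Wiberg's kind, in the IAO basis, at B3LYP-D3(BJ)/def2-SVP. Follow the loss of carbon dioxide path as the ring comes apart, and the optimised structure has 1.66 Å for C6-C4 and 2.30 Å for C9-O5 at the transition state of the loss of carbon dioxide path. Now do the same on the other route, where the calculation finds 2.42 Å for C6-C9 and 1.52 Å for O5-C4 at the transition state of the loss of a ketene path.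

Time for energies, and you need to know what they are: what follows is electronic energy at ωB97M-V/def2-TZVP on geometries from B3LYP-D3(BJ)/def2-SVP in the gas phase wherever nothing else is named, with each barrier counted from the reactant at its lowest located minimum. How high are the two barriers? Set the paths side by side, and from the loss of a ketene path to the loss of carbon dioxide path the barrier in electronic energy above the reactant at its lowest located minimum at ωB97M-V/def2-TZVP//B3LYP-D3(BJ)/def2-SVP in the gas phase goes down by 16.6 kcal/mol, from 50.6 kcal/mol to 34.0 kcal/mol. With both numbers in front of you, the loss of carbon dioxide path is favoured over the loss of a ketene path, of the paths computed. Beside that stands a second comparison of barriers: the barrier in electronic energy above the reactant at its lowest located minimum at B3LYP-D3(BJ)/def2-SVP in the gas phase on the loss of carbon dioxide path, 26.6 kcal/mol, is lower than that on the loss of a ketene path, 41.6 kcal/mol. And what about the energy change of each whole reaction? Here, the reaction energy in electronic energy between the separate, relaxed molecules of the two sides at ωB97M-V/def2-TZVP//B3LYP-D3(BJ)/def2-SVP in the gas phase on the loss of a ketene path, 24.8 kcal/mol, is higher than that on the loss of carbon dioxide path, -10.7 kcal/mol.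

Back to the saddle points. On each path, which of the two breaking bonds has gone further? At the transition state of the loss of carbon dioxide path, C9-O5 is further along than C6-C4. At the transition state of the loss of a ketene path, C6-C9 is further along than O5-C4. And where does each saddle point stand along its path? The transition state is central in both paths.

Now go round the ring and take the charges atom by atom. Start at C9, the carbon that carries both aryl rings. What does it have on each path? The charge on C9 at the transition state of the loss of carbon dioxide path, 0.21 e, is more negative than that at the transition state of the loss of a ketene path, 0.30 e. Move on to C6, the methylene carbon: the charge on C6 at the transition state of the loss of a ketene path, -0.43 e, is more negative than that at the transition state of the loss of carbon dioxide path, -0.35 e. And the carbonyl carbon, C4? The charge on C4 at the transition state of the loss of carbon dioxide path, 0.54 e, is more positive than that at the transition state of the loss of a ketene path, 0.46 e. That leaves you with the ring oxygen. The charge on O5 at the transition state of the loss of carbon dioxide path, -0.56 e, is more negative than that at the transition state of the loss of a ketene path, -0.36 e. Does the charge on O5 go along with the barrier in this pair?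

In this pair the lower barrier in electronic energy above the reactant at its lowest located minimum at ωB97M-V/def2-TZVP//B3LYP-D3(BJ)/def2-SVP in the gas phase goes with the more negative charge on O5 at the transition state.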